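Which bonds have to be made and broken in this step, `CC(=O)O[C:6](=[CH2:9])[CH-:4][N+:7](C)=[CH2:3]>>CC(=O)O[C:6]1=[CH:4][N:7](C)[CH2:3][CH2:9]1`?

As drawn, from left to right, this step is a 1,5-electrocyclisation of a C-vinyl azomethine ylide.

Take the bonds in turn. The one bond to be made is C3-C9, between the two ends of the chain. No bond between two atoms is lost outright: the other three changes are changes of order. N7-C3 drops to a single bond, C6-C9 drops to a single bond, and C4-C6 rises to a double bond.

Now look at what carries these changes. The reactant is an open chain of five atoms, running C9, C6, C4, N7, C3. C9 is a methylene end, doubly bonded to C6. C6 has no hydrogen and carries the acetate group through the single-bonded oxygen of that group. C4 bears one hydrogen and the formal negative charge. N7 bears the formal positive charge and a methyl group, and it is doubly bonded to C3, the other methylene end. The two formal charges stand on neighbouring atoms, C4 and N7, and the molecule as a whole is neutral. The methyl group and the acetate group are the only substituents on the chain, and the bonds that change lie outside both of them.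

The product carries no formal charges. What is new in it is a five-membered ring, closed by the new bond C3-C9, with C4-C6 as its double bond. C6 bears the acetate group on that double bond, C4 bears its one hydrogen there, N7 is a neutral ring nitrogen with its methyl group, and C3 and C9 are two ring methylene groups joined to each other.

Counted from the reactant at its lowest located minimum: electronic energies, gas phase, geometries from B3LYP-D3(BJ)/def2-SVP throughout.

+0.4 kcal/mol: by so much this step's barrier moves from B3LYP-D3(BJ)/def2-SVP, 10.7 kcal/mol, to B3LYP-D3(BJ)/def2-TZVP, 11.1 kcal/mol.

In its class, 49 steps computed alike, the same change comes to +0.5 kcal/mol in the median and to between +0.3 kcal/mol and +1.0 kcal/mol in eight of ten: this step lies inside that span.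

Between B3LYP-D3(BJ)/def2-SVP and B3LYP-D3(BJ)/def2-TZVP the class's median move is small, +0.5 kcal/mol: on a next step of this class computed alike it is the allowance that counts: 0.5 kcal/mol around the barrier at B3LYP-D3(BJ)/def2-SVP with the median added, as in eight of ten or more of these steps.

For this step too the sum came within the allowance: 11.2 kcal/mol, 0.1 kcal/mol from its barrier at B3LYP-D3(BJ)/def2-TZVP; taken as it is, the barrier at B3LYP-D3(BJ)/def2-SVP misses that at B3LYP-D3(BJ)/def2-TZVP by 0.4 kcal/mol; this step is one of the 49 steps counted.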